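`COc1ccc([C:4](=[CH2:6])[CH2:7][O:2][C:8](SC)=[S:5])cc1>>COc1ccc([C:4]([CH2:6][S:5][C:8](SC)=[O:2])=[CH2:7])cc1`

`COC[C:4](=[CH2:6])[CH2:7][O:2][C:8](SC)=[S:5]>>COC[C:4]([CH2:6][S:5][C:8](SC)=[O:2])=[CH2:7]`

The two reactions shown share their class: either one, taken from left to right as drawn, is a [3,3] rearrangement of an O-allylic thiono compound to the S-allylic thiolo compound, drawn as one step.

The 4-methoxyphenyl member and the methoxymethyl member share a chain of six labelled atoms, S5, C8, O2, C7, C4 and C6, and in each of them C8 carries a methylthio group. On the left-hand side of both reactions, S5 is doubly bonded to C8, O2 links C8 to the methylene carbon C7, C7 is bonded to C4, and C4 is doubly bonded to the terminal methylene carbon C6. The right-hand side has a bond that the left-hand side lacks, S5-C6, and O2-C7 is gone. C8-O2 rises to a double bond, and C7-C4 rises to a double bond. S5-C8 drops to a single bond, and C4-C6 drops to a single bond. C7 is therefore the terminal methylene carbon on the right-hand side, and C6 links S5 to C4.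

The one group that is changed is bonded to C4 on both sides of each reaction. C4 is itself an atom whose bonds change, and C6 and C7 are its neighbours. In the 4-methoxyphenyl member, a ring carbon of a benzene ring is bonded to C4, and a methoxy group stands on the ring carbon opposite. In the methoxymethyl member, a methylene carbon is bonded to C4 and to the oxygen of a methoxy group.

Neither kind of energy has structures of its own: structures and harmonic frequencies are those of B3LYP-D3(BJ)/def2-SVP; the four reaction energies are computed at B3LYP-D3(BJ)/def2-SVP for the gas phase; both reaction energies are defined alike: the difference between the reactant and the product, each at its lowest located minimum, with the left-hand side subtracted; which member has the lower, that is the more negative, reaction energy is said only for differences above 1.0 kcal/mol; free energy is meant at 298.15 K, with each molecule as an ideal gas at 1 atm.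

In electronic energy the 4-methoxyphenyl member shows a reaction energy of -13.1 kcal/mol, the methoxymethyl member one of -12.9 kcal/mol, 0.2 kcal/mol from each other: no lower member is named.

For the reaction energy in free energy the calculation returns -14.5 kcal/mol for the 4-methoxyphenyl member and -16.0 kcal/mol for the methoxymethyl member; the two differ by 1.5 kcal/mol, with the methoxymethyl member the lower.

The difference, the methoxymethyl member's reaction energy less the 4-methoxyphenyl member's, is what a formal exchange would cost or give: the methoxymethyl member's reaction forwards together with the 4-methoxyphenyl member's backwards.

From electronic energy to free energy, -1.4 kcal/mol is the shift of the 4-methoxyphenyl member's reaction energy and -3.1 kcal/mol that of the methoxymethyl member's; with its sign, the difference is +0.2 kcal/mol before and -1.5 kcal/mol after the change, 1.7 kcal/mol apart.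

Within the class (143 counted pairs from 121 reactions), one reaction energy shifts by 0.8 kcal/mol and a pair's difference by 0.5 kcal/mol (median sizes); in eight pairs out of ten the difference changes by 1.2 kcal/mol at most; ranking is possible in electronic energy for 64 pairs: in free energy the ranking comes out the same in 47, opposite in 1, too close to call in 16; this pair is one of the pairs counted for the class.

For one more pair from the class, the difference in free energy can be put equal to the one in electronic energy, a rule that is off by 1.2 kcal/mol or less eight times out of ten; the ranking is kept in 47 of 64 ranked pairs; a difference changes by 0.5 kcal/mol in the median, a reaction energy on its own shifts by 0.8 kcal/mol: more, though not twice as much; agreement between the two settings is counted; the accuracy of the harmonic treatment is a separate matter.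

In this pair the difference changes by 1.7 kcal/mol, outside the rule's 1.2 kcal/mol; the call is too close in electronic energy; in free energy the lower reaction energy belongs to the methoxymethyl member.

How often such an estimate holds was counted on some computed cases of the class; for further cases it may hold less often.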